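Notes to self on a pair that differs in one group. Reading off the drawn structures first: the amino member is `N/[CH:8]=[C:7](\N)C[C:1](=O)[OH:5]` and the methyl member is `C/[C:7](C[C:1](=O)[OH:5])=[CH:8]\N`. In both, C8 bears an amino group and a hydrogen, C1 is the carboxyl carbon, O5 is its hydroxyl oxygen, and one methylene links C1 to C7. The varied group sits directly on C7, an atom that takes on a new bond.

What must happen, for the amino case: `N/[CH:8]=[C:7](\N)C[C:1](=O)[OH:5]>>N[C@@H:8]([OH:5])[C@@:7]1(N)C[C:1]1=O`. C1-C7 forms and closes a three-membered ring. C8-O5 forms. C1-O5 breaks. The reacting atoms make a ring of four atoms at the transition state.

Now the blind forecast from structures alone. The forecaster reasoned that an amino group on C7 would push up the filled orbital of the alkene beyond what a methyl group could do. It reasoned that attack of C7 on C1 should then be easier. The forecaster thought the same lone pair could share the positive character expected across C7 and C8. The forecaster expected the amino member to cross with the lower barrier, by a clear margin.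

Convention before any energy: the level is ωB97M-V/def2-TZVP//B3LYP-D3(BJ)/def2-SVP in the gas phase and the energies are given in electronic energy, unless something else is named; a barrier is counted from the minimum at the reactant end of the path. For the two climbs the calculation gives that the barrier in electronic energy above the minimum at the reactant end of the path at ωB97M-V/def2-TZVP//B3LYP-D3(BJ)/def2-SVP in the gas phase of the amino member and that of the methyl member lie 0.2 kcal/mol apart, which counts as about the same. On the forecast: the blind forecast that the amino member would have the lower barrier does not hold: the barrier in electronic energy above the minimum at the reactant end of the path at ωB97M-V/def2-TZVP//B3LYP-D3(BJ)/def2-SVP in the gas phase for the methyl member, 73.3 kcal/mol, and that for the amino member, 73.1 kcal/mol, are about the same.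

Next, the transition states, and for those by bond order is meant the Wiberg bond order in the IAO basis, by charge the IAO charge, at B3LYP-D3(BJ)/def2-SVP. The group stands on C7. C1-C7 is the bond to ask about at the start. For the amino member the calculation finds that at the transition state of the amino member, C8-O5 is less advanced than C1-C7, and at the transition state of the amino member, C1-O5 is less advanced than C1-C7. For the methyl member, C1-C7 is further along than C8-O5 at the transition state of the methyl member, and at the transition state of the methyl member, C1-O5 is less advanced than C1-C7.

Charge on the substituted carbon itself: the calculation finds that the charge on C7 at the transition state of the methyl member, -0.10 e, is more negative than that at the transition state of the amino member, -0.01 e. For the rest of the reacting atoms, the two members are about the same in the mean share of their change in bond order that the three forming and breaking bonds have made, the charge on C1, the charge on O5, the charge on C8 and the synchronicity, all at the transition state.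

Where does each step end? By the calculation, the reaction energy in electronic energy between the minima at the two ends of the path at ωB97M-V/def2-TZVP//B3LYP-D3(BJ)/def2-SVP in the gas phase for the amino member, 44.1 kcal/mol, is higher than that for the methyl member, 39.3 kcal/mol.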